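Let us put both molecules on the board and just look at them for a while. Here is the first, `CC[C:4]#[N+:6][CH2-:5]`. C4 carries an ethyl group and is joined to N6, which bears the formal positive charge, and N6 is joined to C5, a methylene end with the formal negative charge. Now the second, `CC(C)/[CH:2]=[CH:8]\C`. C2 and C8 share a double bond, C2 carries an isopropyl group and C8 carries a methyl group. Those are the groups we have to think about: an ethyl group on C4, only hydrogens on C5, an isopropyl group on C2, a methyl group on C8.

Two carbon-carbon bonds have to form, and each product is a five-membered ring with one nitrogen in it. The two ends of one molecule can meet the two ends of the other in two ways, and that is our fork. Path 2 is this one: `CC[C:4]#[N+:6][CH2-:5].CC(C)/[CH:2]=[CH:8]\C>>CC[C:4]1=[N:6][CH2:5][C@@H:8](C)[C@H:2]1C(C)C`. Here C4-C2 forms, C5-C8 forms, C4-N6 drops to a double bond, and C2-C8 drops to a single bond, which makes the ethyl-bearing and isopropyl-bearing carbons neighbours in `CCC1=NC[C@@H](C)[C@H]1C(C)C`. Path 1 is the other pairing: `CC[C:4]#[N+:6][CH2-:5].CC(C)/[CH:2]=[CH:8]\C>>CC[C:4]1=[N:6][CH2:5][C@@H:2](C(C)C)[C@H:8]1C`. Here C4-C8 forms, C5-C2 forms, C4-N6 drops to a double bond, and C8-C2 drops to a single bond, which puts the isopropyl-bearing carbon beside the methylene carbon in `CCC1=NC[C@@H](C(C)C)[C@H]1C`.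

What should we look for while the board still holds no energy? The forecaster expected a slight electronic bias toward path 2. It reasoned that the isopropyl group would push a little more electron density into the double bond than the methyl group. The forecaster reasoned that path 2 would force the isopropyl group against the ethyl chain. It thought that path 1 would spread the two groups apart by pairing C2 with the bare C5. The forecaster judged that this second effect would outweigh the first. The forecaster expected that path 1 would have the lower barrier.

What follows is electronic energy at ωB97M-V/def2-TZVP on geometries from B3LYP-D3(BJ)/def2-SVP in the gas phase, with each barrier counted from the separated molecules, wherever nothing else is named. On the two barriers themselves, the blind forecast that path 1 would have the lower barrier does not hold: the barrier in electronic energy above the separated molecules at ωB97M-V/def2-TZVP//B3LYP-D3(BJ)/def2-SVP in the gas phase on path 2, 9.6 kcal/mol, and that on path 1, 9.4 kcal/mol, are about the same. Put side by side, the barrier in electronic energy above the separated molecules at ωB97M-V/def2-TZVP//B3LYP-D3(BJ)/def2-SVP in the gas phase of path 1 and that of path 2 lie 0.2 kcal/mol apart, which counts as about the same. Path 1 and path 2 lie too close to name a winner.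

So what does each saddle point look like? We need our vocabulary for that: the bond orders are of Wiberg's kind, in the IAO basis and the charges are IAO charges, at B3LYP-D3(BJ)/def2-SVP. Take path 2 and its two new bonds. At the transition state of path 2, C5-C8 and C4-C2 are about equally far along. Path 1 has its own pair to look at, and C4-C8 and C5-C2 are about equally far along at the transition state of path 1. Where on the road from the separated molecules do these points lie? The transition state is early in both paths. Across the two paths, the two paths are about the same in the mean share of their change in bond order that the two forming bonds have made, the charge on C4, the charge on C5 and the synchronicity, all at the transition state.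

We turn now to the two alkene carbons, the atoms that trade partners between the paths. Path 2 shows C2 with a charge of -0.16 e at the transition state of path 2 and C8 with a charge of -0.16 e. Path 1 shows C8 with a charge of -0.14 e at the transition state of path 1 and C2 with a charge of -0.18 e.

Next we go to the far end of each path, the closed rings on the board. The reaction energy in electronic energy between the separate, relaxed molecules of the two sides at ωB97M-V/def2-TZVP//B3LYP-D3(BJ)/def2-SVP in the gas phase on path 1, -77.5 kcal/mol, is lower than that on path 2, -75.5 kcal/mol. One more look at the two barriers, now with the functional that supplied the geometries: the barrier in electronic energy above the separated molecules at B3LYP-D3(BJ)/def2-SVP in the gas phase on path 2, 6.8 kcal/mol, and that on path 1, 6.5 kcal/mol, are about the same.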